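Notes to self on this fork, for later.

Start with the alkyne, `CC(C)(c1ccccc1F)[C:3]#[CH:6]`. C3 carries a quaternary carbon, and that carbon holds two methyl groups and a phenyl ring with fluorine in the ortho position. C6 is the terminal carbon and carries its own hydrogen and nothing else besides C3. The partner is `C[S:9][OH:5]`: S9 holds a methyl group and O5, and O5 holds H5, the hydrogen that has to move.

Two ways to join these are drawn, and I name them by where sulfur lands. On the C3 branch the reaction is `CC(C)(c1ccccc1F)[C:3]#[CH:6].C[S:9][OH:5]>>CC(C)(c1ccccc1F)[C:3](=[CH2:6])[S@@:9](C)=[O:5]`. Here C3-S9 forms, C6-H5 forms and O5-H5 breaks, and C6 ends up as a methylene end. On the C6 branch the reaction is `CC(C)(c1ccccc1F)[C:3]#[CH:6].C[S:9][OH:5]>>CC(C)(c1ccccc1F)/[CH:3]=[CH:6]/[S@@:9](C)=[O:5]`. Here C6-S9 forms, C3-H5 forms and O5-H5 breaks, and C3 ends up with the former H5 as its one hydrogen. Each branch makes two new bonds and breaks one. In both drawn products the triple bond has become a double bond, sulfur keeps its methyl group, and sulfur is double-bonded to oxygen.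

Open questions: how long are the changing bonds at each transition state, how high is each barrier, and what separates the two transition states?

Take the C3 branch. Its optimised structure has 1.45 Å for C6-H5 and 2.39 Å for C3-S9 and 1.16 Å for O5-H5 at the transition state of the sulfur at more substituted carbon path.

Now the C6 branch, where sulfur goes to the terminal carbon and H5 goes to the carbon with the quaternary group. Here the optimised structure has 1.46 Å for C3-H5 and 2.35 Å for C6-S9 and 1.16 Å for O5-H5 at the transition state of the sulfur at less substituted carbon path.

Next, the energies, both branches starting from the same two molecules. Unless something else is named, an energy here is an electronic energy at ωB97M-V/def2-TZVP on geometries from B3LYP-D3(BJ)/def2-SVP in the gas phase and a barrier is counted from the separated molecules. Setting the two branches against each other, going from the sulfur at less substituted carbon path to the sulfur at more substituted carbon path lowers the barrier in electronic energy above the separated molecules at ωB97M-V/def2-TZVP//B3LYP-D3(BJ)/def2-SVP in the gas phase by 2.3 kcal/mol, from 15.0 kcal/mol to 12.7 kcal/mol. On those barriers, the sulfur at more substituted carbon path is favoured over the sulfur at less substituted carbon path, of the paths computed.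

Now for what separates the two transition states. To say how far a bond has come I need a definition: the bond orders are of Wiberg's kind, in the IAO basis, at B3LYP-D3(BJ)/def2-SVP. Where does each transition state sit along its path? The transition state is central in both paths.

How do the two bonds to H5 compare on each branch? With H5 passing from O5 to C6, O5-H5 and C6-H5 are about equally far along at the transition state of the sulfur at more substituted carbon path. With H5 passing from O5 to C3, O5-H5 and C3-H5 are about equally far along at the transition state of the sulfur at less substituted carbon path. Side by side, the two paths are about the same in the O5-H5 distance, the mean share of their change in bond order that the three forming and breaking bonds have made and the synchronicity, all at the transition state.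

Then the two ends of each reaction. The two products are isomers, with sulfur on C3 in one and on C6 in the other. For these two, the reaction energy in electronic energy between the separate, relaxed molecules of the two sides at ωB97M-V/def2-TZVP//B3LYP-D3(BJ)/def2-SVP in the gas phase on the sulfur at less substituted carbon path, -31.4 kcal/mol, is lower than that on the sulfur at more substituted carbon path, -30.2 kcal/mol.

One more look at the barriers, this time from the level behind the geometries: the barrier in electronic energy above the separated molecules at B3LYP-D3(BJ)/def2-SVP in the gas phase on the sulfur at more substituted carbon path, 6.1 kcal/mol, is lower than that on the sulfur at less substituted carbon path, 8.5 kcal/mol.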